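Notes for later. Start with the two partners as drawn, `C[c:2]1o[c:4](C)[cH:1][cH:3]1` and `c1coc(C[CH:9]=[O:8])c1`. The dimethylfuran is a five-membered ring of one oxygen and four carbons. C2 and C4 flank the ring oxygen and each carries a methyl group. C3 and C1 stand next to them, each with one hydrogen, and C3 is bonded to C1. In the aldehyde, C9 holds one hydrogen, a double bond to O8, and a methylene that leads on to a furan ring of its own. O8 carries nothing else.

The whole change as drawn: `C[c:2]1o[c:4](C)[cH:1][cH:3]1.c1coc(C[CH:9]=[O:8])c1>>C[C@@:2]12O[C@@:4](C)([CH:1]=[CH:3]1)[O:8][C@@H:9]2Cc1ccco1`. Two bonds form, C2-C9 and C4-O8, and the reacting atoms make a ring of six atoms at the transition state. C9-O8 drops to a single bond. C2-C3 drops to a single bond, C1-C4 drops to a single bond, and C3-C1 rises to a double bond. The ring oxygen stays bonded to C2 and C4 and now bridges them. C9 becomes a stereocentre, with its hydrogen, the furylmethyl group, O8 and C2 on it.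

The bonds are the same on both paths, and the fork lies in the name. The exo path leads to `C[C@@:4]12[CH:1]=[CH:3][C@@:2](C)(O1)[C@@H:9](Cc1ccco1)[O:8]2` and the endo path to `C[C@@:4]12[CH:1]=[CH:3][C@@:2](C)(O1)[C@H:9](Cc1ccco1)[O:8]2`, and the two drawings differ in the configuration at C9.

The forecaster reasoned that the saturated methylene would leave C9 with no conjugated group to help the endo arrangement. The forecaster expected that the endo arrangement would press the furylmethyl group toward the methyl group on C2 and toward the remaining alkene, and that the exo arrangement would leave it on a more open side. The forecaster thought that the methyl groups on both C2 and C4 would make that cost worse. The forecaster judged that a contact from the furan ring of the substituent would pay back part of the cost in the endo form, and that it would leave the order of the two paths alone. The forecaster expected that the exo barrier would be the lower one, and that the gap would be what remained of the cost.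

Energies now. What follows is electronic energy at ωB97M-V/def2-TZVP on geometries from B3LYP-D3(BJ)/def2-SVP in the gas phase, with each barrier counted from the separated molecules, wherever nothing else is named. Order first: the blind forecast that the exo path would have the lower barrier does not hold: the barrier in electronic energy above the separated molecules at ωB97M-V/def2-TZVP//B3LYP-D3(BJ)/def2-SVP in the gas phase on the exo path, 21.3 kcal/mol, is higher than that on the endo path, 17.8 kcal/mol. The blind forecast of 1.5 kcal/mol for the gap by which the exo path would lie below the other, both barriers taken in electronic energy above the separated molecules at ωB97M-V/def2-TZVP//B3LYP-D3(BJ)/def2-SVP in the gas phase, came out 5.0 kcal/mol too large.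

Back to the fork itself: the endo path is favoured over the exo path, of the paths computed, and the barrier in electronic energy above the separated molecules at ωB97M-V/def2-TZVP//B3LYP-D3(BJ)/def2-SVP in the gas phase of the endo path lies 3.5 kcal/mol below that of the exo path.

Next, the two transition states, each on its own path. Bond orders are Wiberg bond orders in the IAO basis, at B3LYP-D3(BJ)/def2-SVP. On where each sits along its path, the transition state is central in both paths. Two bonds form at each of them, C2-C9 and C4-O8, and I want to see how they share the work. At the exo transition state, C4-O8 is less advanced than C2-C9, and at the endo transition state, C2-C9 is further along than C4-O8. Set side by side, the two paths are about the same in the C2-C9 distance, the C4-O8 distance, the mean share of their change in bond order that the two forming bonds have made and the synchronicity, all at the transition state.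

Now the products: the reaction energy in electronic energy between the separate, relaxed molecules of the two sides at ωB97M-V/def2-TZVP//B3LYP-D3(BJ)/def2-SVP in the gas phase on the exo path, -3.2 kcal/mol, and that on the endo path, -4.0 kcal/mol, are about the same.

One last pair of barriers: the barrier in electronic energy above the separated molecules at B3LYP-D3(BJ)/def2-SVP in the gas phase on the endo path, 17.1 kcal/mol, is lower than that on the exo path, 20.4 kcal/mol.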